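Bonds to make and break in `CC(=O)c1ccc([C:6]#[N+:9][CH-:3][C:8](C)=[CH2:2])cc1>>CC(=O)c1ccc([C:6]2=[N:9][CH:3]=[C:8](C)[CH2:2]2)cc1`: C6-C2 forms, no bond breaks, C8-C2 drops to a single bond, C3-C8 rises to a double bond and C6-N9 drops to a double bond. Notes on the reactant: it is a nitrile ylide, neutral overall, with the formal plus charge on N9 and the formal minus charge on C3. C6 is the nitrile carbon, triple-bonded to N9. C3 is the carbanion carbon; it carries one hydrogen and links N9 to C8. C8 is the inner carbon of an isopropenyl group, so it bears a methyl group, and C2 is that group's terminal methylene carbon. Read along the chain, the atoms run C6, N9, C3, C8, C2, and the new bond joins the two ends. On C6 sits a phenyl ring, and para to C6 that ring carries an acetyl group. The product has no formal charges and holds a new five-membered ring containing one nitrogen. C6 now bears the aryl ring, N9 and C2, while C2 is a methylene carbon with C6 and C8 as its neighbours. Of this reaction's class 53 reactions are computed by us and summarised on a card (the numbers of one class's reactions, counted together); each is, as drawn, a 1,5-electrocyclisation of a C-vinyl nitrile ylide; without exception they start from a nitrile ylide with a prop-1-en-2-yl group on the carbanion carbon and a carbon group on the nitrile carbon, a C-vinyl nitrile ylide with methyl on the nitrile carbon and a group on the inner carbon of the vinyl group or a C-vinyl nitrile ylide with a para-substituted phenyl ring on the nitrile carbon. At ωB97M-V/def2-TZVP//B3LYP-D3(BJ)/def2-SVP in the gas phase, all energies are electronic; a barrier counts from the minimum at the reactant end of the path. The card's barriers: median 9.9 kcal/mol; eight in ten from 9.1 kcal/mol to 10.8 kcal/mol. The card checks itself: one member is left out and estimated by the median of the rest, and so each in turn; the mean miss is 0.6 kcal/mol, and for 100% of the members the estimate comes within two kcal/mol. Estimated from the other members alone, this reaction's barrier is 9.9 kcal/mol. This reaction's calculated barrier is 9.1 kcal/mol. Of the card's barriers eight in ten fill a range, and this one lies at its lower edge, within 0.1 kcal/mol of that end. The estimate stands 0.8 kcal/mol too high, which is larger than the 0.6 kcal/mol that the card errs by on the mean. At the saddle point, in eight of ten of the card's reactions C6-C2 measures between 2.43 Å and 2.46 Å; the card's estimate is 2.45 Å, the calculated length 2.45 Å.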